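`[F:6][C:8][Cl:2].C1COC([SiH3:4])O1`

Carbon C8 in `[F:6][C:8][Cl:2]` bears two substituents, F6 and Cl2, and carries no hydrogen. Silicon Si4 in `C1COC([SiH3:4])O1` bears H4, two further hydrogens and a ring carbon. That ring carbon is bonded to two oxygen atoms and to one hydrogen. The ring itself has five members, three carbons and two oxygens, and a two-carbon bridge closes it between the oxygens.

The reaction as drawn joins these two species: `[F:6][C:8][Cl:2].C1COC([SiH3:4])O1>>C1COC([SiH2:4][C@H:8]([F:6])[Cl:2])O1`. The step drawn here, read from left to right, is an insertion of a singlet carbene into the Si-H bond of a hydrosilane.

On the right of the arrow, C8 bears F6, Cl2, the former H4 and Si4, four substituents in all. Si4 keeps its two other hydrogens and its ring carbon. The ring is drawn alike on both sides. C8-Si4 is a new bond and C8-H4 is a new bond, so two bonds form. Si4-H4 breaks, so H4 is bonded to Si4 on the left of the arrow and to C8 on the right. What the drawing leaves open is the energy along this change and the place of the transition state on the path.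

Following the change takes energies and bond orders. Unless something else is named, an energy here is an electronic energy at B3LYP-D3(BJ)/def2-SVP in the gas phase and a barrier is counted from the complex of the two partners. For the bonds, the charges are IAO charges and the bond orders are of Wiberg's kind, in the IAO basis. Along the path the bonds change in one stage.

The atoms to look at are C8, Si4 and H4, joined through C8-Si4, C8-H4 and Si4-H4. 3% into the stretch of the path in which the bonds change, the electronic energy at B3LYP-D3(BJ)/def2-SVP in the gas phase stands at 1.7 kcal/mol above the complex of the two partners; C8-Si4 is 2.83 Å long (bond order 0.09), C8-H4 is 2.41 Å long (0.04), Si4-H4 is 1.49 Å long (0.90).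

Where does the transition state lie? The transition state is reached at 65% of the stretch of the path in which the bonds change. How far have the three changing bonds come there in bond order? The three forming and breaking bonds have made 40% of their change in bond order at the transition state, on average: by that measure (under 40% early, over 60% late) it is central; where it lies on the way, in per cent of the stretch, is another measure. How high is the barrier? The climb comes out as a 6.8 kcal/mol barrier above the complex of the two partners, in electronic energy at B3LYP-D3(BJ)/def2-SVP in the gas phase. Beside it stands an 8.5 kcal/mol barrier above the complex of the two partners, in electronic energy at ωB97M-V/def2-TZVP//B3LYP-D3(BJ)/def2-SVP in the gas phase.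

The next look goes to H4 and its two neighbours, Si4 and C8. 65% into the stretch of the path in which the bonds change, the electronic energy at B3LYP-D3(BJ)/def2-SVP in the gas phase stands at 6.8 kcal/mol above the complex of the two partners; C8-Si4 is 2.15 Å long (bond order 0.46), C8-H4 is 1.79 Å long (0.32), Si4-H4 is 1.56 Å long (0.60). At 65% of that stretch the path is not yet at its end: the energy there lies 72.4 kcal/mol above the minimum at the product end of the path. The step has a reaction energy of -65.6 kcal/mol between the minima at the two ends of the path, in electronic energy at B3LYP-D3(BJ)/def2-SVP in the gas phase.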